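What lay before the forecaster was the reaction as drawn, with the bonds that change, the level and the medium: `CC(C)(C)O/[CH:2]=[CH:3]/[CH2:1][B:6](C)C>>CC(C)(C)O[C@H:2]([B:6](C)C)[CH:3]=[CH2:1]`. The numbers of the calculation stayed out of its sight.

The structures can be read directly. On the left, B6 carries two methyl groups and is bonded to the methylene carbon C1. C1 is joined to C3, C3 is double bonded to C2, and C2 carries the tert-butoxy group through its oxygen. On the right, B6 is bonded to C2, which keeps that oxygen, and C3 and C1 form a terminal double bond. So B6-C2 forms and B6-C1 breaks, while C1-C3 rises to a double bond and C3-C2 drops to a single bond.

As drawn, from left to right, this step is a 1,3-borotropic shift of an allylboron compound.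

How high should the climb be? The forecaster reasoned that the empty p orbital on boron would let the bonds reorganise without a real charge separation. It argued, mistakenly, that the oxygen lone pair would make C2 a good partner for boron; in an enol ether that lone pair makes the far carbon, here C3, the nucleophilic one. It thought that the same oxygen would make the anion-like allyl part less comfortable at the saddle point. It concluded that the barrier would stand a little above that of the same shift with no oxygen on C2.

What should the saddle point look like? The forecaster pictured boron bridging C1 and C2. It expected B6-C1 to be somewhat shorter than B6-C2 there, because the oxygen-bearing carbon should be approached a little later and the tert-butyl group should get in the way at C2. The forecaster expected the bond orders to change together, and it judged the transition state central.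

Now to the calculation, and to the saddle point itself. It has a single imaginary frequency of 308i cm-1. In that motion, B6-C1 makes up 79% of the stretching of the two forming and breaking bonds in the imaginary mode, and B6-C2 makes up 21% of the stretching of the two forming and breaking bonds in the imaginary mode.

How long is the new bond? The calculation has B6-C2 at 1.60 Å at the product end of the path and B6-C2 at 1.74 Å at the transition state. The forecast of 2.30 Å for B6-C2 is 0.56 Å longer than the calculated value.

And the bond to the methylene carbon? The optimised structures have B6-C1 at 1.58 Å at the reactant end of the path and B6-C1 at 1.96 Å at the transition state. The forecast of 2.15 Å for B6-C1 is 0.19 Å longer than the calculated value. Side by side, B6-C2 at the transition state, 1.74 Å, is shorter than B6-C1, 1.96 Å.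

How far have the bonds come at that point? For this question, charges are IAO charges and bond orders are Wiberg bond orders in the IAO basis, at B3LYP-D3(BJ)/def2-SVP. The two bonds to boron show a B6-C2 bond order of 0.66 at the transition state and a B6-C1 bond order of 0.49. The carbon chain shows a C1-C3 bond order of 1.38 and a C3-C2 bond order of 1.15. In terms of progress, B6-C2 stands at 69% of its change in bond order, and B6-C1 stands at 52% of its change in bond order. Averaged over the pair, the two forming and breaking bonds have made 60% of their change in bond order on average. The blind forecast that the transition state would be central does not hold: the saddle point is late. As for the course of the path, along the path the bonds change in one stage.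

What do the atoms carry along the way? Boron has a charge of 0.31 e on B6 at the reactant end of the path and a charge of 0.17 e on B6 at the transition state. The methylene carbon has a charge of -0.38 e on C1 at the reactant end of the path and a charge of -0.29 e on C1 at the transition state.

That leaves the energies. Here barriers are counted from the reactant at its lowest located minimum; unless something else is named they are given in free energy (harmonic, 1 atm), in the gas phase, at ωB97M-V/def2-TZVP//B3LYP-D3(BJ)/def2-SVP. The step comes with a reaction energy of 6.0 kcal/mol in free energy (harmonic, 1 atm) between the separate, relaxed molecules of the two sides at ωB97M-V/def2-TZVP//B3LYP-D3(BJ)/def2-SVP in the gas phase.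

Does a polar medium touch the barrier? Here going from the gas phase to the SMD (solvation model based on density) continuum model of acetonitrile at B3LYP-D3(BJ)/def2-SVP, in electronic energy, moves the barrier, counted from the reactant at its lowest located minimum, by 0.3 kcal/mol, which counts as about the same. For the other medium, going from the gas phase to the SMD (solvation model based on density) continuum model of toluene at B3LYP-D3(BJ)/def2-SVP, in electronic energy, moves the barrier, counted from the reactant at its lowest located minimum, by 0.2 kcal/mol, which counts as about the same.

How high is the barrier itself? Across the methods, the barrier in free energy (harmonic, 1 atm) above the reactant at its lowest located minimum in the gas phase, always with the saddle point and the minima on both sides as optimised at B3LYP-D3(BJ)/def2-SVP, comes to 21.1 kcal/mol at B3LYP-D3(BJ)/def2-SVP, 17.4 kcal/mol at M06-2X/def2-TZVP, 16.7 kcal/mol at PBE0-D3(BJ)/def2-SVP, 17.9 kcal/mol at PBE0-D3(BJ)/def2-TZVP and 18.6 kcal/mol at ωB97M-V/def2-TZVP. The blind forecast of 14.0 kcal/mol for the barrier in free energy (harmonic, 1 atm) above the reactant at its lowest located minimum at ωB97M-V/def2-TZVP//B3LYP-D3(BJ)/def2-SVP in the gas phase lies 4.6 kcal/mol under the calculated value.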